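The step is drawn as `C1C[N+:6]([O-:9])=[CH:8]C1.CCC[C:5]#[N:7]>>CCC[C:5]1=[N:7][C@@H:8]2CCC[N:6]2[O:9]1`. The step drawn here, read from left to right, is a 1,3-dipolar cycloaddition of a nitrone to a nitrile.

What sits at the reacting atoms of the nitrone? Its five-membered ring holds N6, C8 and three methylene groups. N6 carries a positive formal charge and O9 a negative one. N6 has a single bond to O9, a double bond to C8 and a single bond to one end of the methylene chain. C8 carries one hydrogen and is bonded to the other end of that chain.

What sits at the reacting atoms of the nitrile? C5 and N7 are joined by a triple bond. C5 carries a propyl group, an unbranched chain of three carbons. N7 is the terminal atom and bears no further group.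

Which bonds change? Two bonds form: C8-N7 joins the nitrone carbon to the nitrile nitrogen, and O9-C5 joins the nitrone oxygen to the nitrile carbon. C8-N6 drops to a single bond, and N7-C5 drops from a triple to a double bond. At the saddle point the reacting atoms form a ring of five atoms.

What is new in the product? C8-N7 and O9-C5 close a new five-membered ring, which shares C8-N6 with the original ring. No formal charge remains on N6 or O9. C5 now bears the propyl group, O9 and a double bond to N7. C8 keeps its hydrogen and is now a stereocentre.

Barriers from the separated molecules, in electronic energy, in the gas phase, on geometries optimised at B3LYP-D3(BJ)/def2-SVP. From B3LYP-D3(BJ)/def2-SVP to B3LYP-D3(BJ)/def2-TZVP this step's barrier goes from 7.9 kcal/mol to 12.8 kcal/mol: by +4.9 kcal/mol. Its class, 51 steps computed alike, has a median of +4.9 kcal/mol for that change, with eight of ten from +4.2 kcal/mol to +5.5 kcal/mol: this step lies inside that span. In eight of ten or more of these steps the class's median, added to the barrier at B3LYP-D3(BJ)/def2-SVP, gave the barrier at B3LYP-D3(BJ)/def2-TZVP to within 0.7 kcal/mol: on a next step of the class computed alike allow for that much. For this step the sum is 12.8 kcal/mol and the barrier at B3LYP-D3(BJ)/def2-TZVP 12.8 kcal/mol: 0.0 kcal/mol apart, within the allowance; taken as it is, the barrier at B3LYP-D3(BJ)/def2-SVP misses that at B3LYP-D3(BJ)/def2-TZVP by 4.9 kcal/mol; this step is one of the 51 steps counted.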